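Let us put both reactions on the board, one under the other: `C[c:6]1[n:5][cH:1][n:3](C)[cH:10]1>>C[C:6](=[N+:5]=[CH-:1])/[CH:10]=[N:3]/C` and, below it, `C[n:4]1cc(N)[cH:11][cH:8]1>>C[N:4]1[CH+]C(N)=[C-:11][CH2:8]1`. The upper one is our first reaction, the lower one our second reaction, and the two share no molecule.

We begin with the first reaction and look at what goes in. The reactant `C[c:6]1[n:5][cH:1][n:3](C)[cH:10]1` is a dimethylimidazole. Its ring has five members, three carbons and two nitrogens. We walk round it by the labels. C6 carries a methyl group and is bonded to N5 on one hand and to C10 on the other. N5 bears no substituent and is bonded on to C1, which carries one hydrogen. C1 is bonded to N3, the nitrogen with the other methyl group. N3 is bonded to C10, which carries the other ring hydrogen and takes us back to C6.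

Now the change. N3-C1 breaks, and the drawing puts no new bond in its place. On the right of the arrow we have `C[C:6](=[N+:5]=[CH-:1])/[CH:10]=[N:3]/C`, an open chain that runs C1, N5, C6, C10, N3. N5 is the middle atom of a cumulated unit, drawn with one double bond to C6 and another to C1. N5 is drawn with a positive formal charge, and C1, which keeps its one hydrogen, with a negative one. Between C6 and C10 the product is drawn with a single bond. At the far end C10 is drawn with a double bond to N3, and N3 keeps its methyl group. Both methyl groups are where they were, and so are the hydrogens on C1 and C10. What is there at the end and was not there at the start is a chain with opposite formal charges on two neighbouring atoms and a carbon-nitrogen double bond at its other end. What is gone is the ring.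

All barriers here stand at ωB97M-V/def2-TZVP on geometries from B3LYP-D3(BJ)/def2-SVP in the gas phase; each barrier is counted from the minimum at the reactant end of the path. Temperature 298.15 K; zero-point and thermal terms from a frequency calculation at B3LYP-D3(BJ)/def2-SVP. From electronic energy to free energy, the first reaction's barrier in kcal/mol reads 71.8 (electronic energy), 68.2 (zero-point energy added), 68.6 (enthalpy), 67.5 (free energy, harmonic, 1 atm), 67.8 (free energy, low modes after Grimme, 1 M).

We turn to the second reaction. The reactant `C[n:4]1cc(N)[cH:11][cH:8]1` is an aminopyrrole with a methyl group on the ring nitrogen. Here too the ring has five members, this time four carbons and one nitrogen. N4 carries the methyl group. N4 is bonded to C8, which has one hydrogen, and C8 is bonded to C11, which bears H11. The next carbon round the ring has no label and carries the amino group. The remaining ring carbon, also unlabelled, has one hydrogen and is bonded back to N4.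

Here a hydrogen moves between two neighbouring ring carbons. C11-H11 breaks and C8-H11 forms. Three of the four named atoms form a ring at the saddle point, and one bond that changes lies outside it: N4-C8, which in the Kekulé form is single on both sides and changes only in its computed order. In the product `C[N:4]1[CH+]C(N)=[C-:11][CH2:8]1` C8 has two hydrogens and is drawn with single bonds to N4 and to C11. C11 is drawn there with no hydrogen, with a negative formal charge and with a double bond to the carbon that bears the amino group. The unlabelled carbon next to N4 is drawn with a positive formal charge. The five-membered ring itself is kept, and so are the methyl and the amino group.

From electronic energy to free energy, the second reaction's barrier in kcal/mol reads 70.2 (electronic energy), 67.2 (zero-point energy added), 67.1 (enthalpy), 67.3 (free energy, harmonic, 1 atm), 67.3 (free energy, low modes after Grimme, 1 M). From 1 atm to 1 M neither free-energy barrier moves: in each reaction one species becomes one saddle point. Apart from the standard state, the last step moves the first reaction's barrier by +0.3 and the second's by 0.0 kcal/mol: the low modes' treatment after Grimme.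

Now we step back and read the two drawings against each other. Both reactants are five-membered nitrogen heterocycles with a methyl group on a ring nitrogen. Both products carry one positive and one negative formal charge that the reactants were drawn without. We count eight bonds to hydrogen in each reactant. In the dimethylimidazole there are six in the two methyl groups and two on ring carbons. In the aminopyrrole there are three in the methyl group, two in the amino group and three on ring carbons. The drawings part in much else. One ring holds two nitrogens, the other holds one and has an amino group attached. One ring opens, the other is kept. In the opened chain the two charges are on neighbours, while in the kept ring the amino-bearing carbon lies between them. The ring opening cuts a bond between nitrogen and carbon and makes none, and the hydrogen shift cuts one bond and makes one.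

Reading the two reactions side by side, one or more of the bonds that form or break in the second reaction end at a hydrogen atom, in the first reaction none does; both start from one molecule and end as one. For the ring opening and the hydrogen shift, zero-point energy shifts the first reaction's barrier by -3.6 and the second reaction's by -3.0 kcal/mol; 0.6 kcal/mol lies between the two steps, and the lower one is the first reaction's. Count the bonds to hydrogen off the two drawings: the first reaction has eight modes above 2,500 cm-1 in the reactant and eight at the saddle point; the second has eight and seven; in both the first count equals the number of bonds to hydrogen atoms; the second reaction has one such mode fewer at its saddle point and one bond to hydrogen that breaks, C11-H11; the first reaction has none fewer and none that breaks. Set the opened ring beside the shifted hydrogen: of the two zero-point steps the modes above 2,500 cm-1 give -0.7 in the first reaction and -4.8 kcal/mol in the second, 4.1 kcal/mol apart, the lower in the second reaction; all other modes together give -2.9 in the first and +1.8 kcal/mol in the second. Every bond to hydrogen of the dimethylimidazole stays in place, and the first reaction loses no such mode; there all other modes together take 2.9 kcal/mol. In our pair, a ring opening beside a hydrogen shift, against the run of pairs of this kind, of which 79 in 100 show it, the reaction with a hydrogen among the atoms whose bonds form or break does not have the lower zero-point step. On the ring opening by itself, -3.6 kcal/mol is the first reaction's zero-point step; the 5,257 reactions from one molecule with no hydrogen among the atoms whose bonds form or break have a median of -1.9, with the first tenth at -3.3 and the last at -0.8 kcal/mol: it lies below the first. Turning to the move of H11 from C11 to C8, -3.0 kcal/mol is the second reaction's zero-point step; the 830 reactions from one molecule, where a hydrogen goes from carbon to carbon, have a median of -3.7, with the first tenth at -5.2 and the last at -2.7 kcal/mol: it lies between the two tenths. We end with the opened ring and the shifted hydrogen next to each other: the first reaction's barrier is the higher by 1.6 kcal/mol in electronic energy; in free energy (low modes after Grimme, 1 M) no more than 1.0 kcal/mol lies between the two.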